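What could the forecaster see, and what could it not? It could see the structures, the bonds that change, the level and the medium; it could see no number of the calculation. The step as drawn is `C/[CH:9]=[C:6](\N)[C@H:4](C)[OH:2]>>C[C@H:9]([OH:2])/[C:6](N)=[CH:4]\C`. In the reactant O2 is bonded to C4 and the double bond joins C6 and C9. In the product O2 is bonded to C9 and the double bond joins C4 and C6. So C9-O2 forms, C4-O2 breaks, C6-C9 drops to a single bond and C4-C6 rises to a double bond. The amino group stays on C6, and C4 and C9 each carry a methyl group.

From these drawings alone, what could be foreseen? The forecaster reasoned that reactant and product were stereoisomers with the same kinds of bonds. It concluded that the step should be close to thermoneutral, and that the transition state should then sit roughly midway between the two ends. The forecaster reasoned that a suprafacial shift of this kind would have no favourable orbital pathway. The forecaster pictured the oxygen bridging the three carbons, with allyl-cation character in the frame and hydroxide character on the oxygen. The forecaster judged that the amino group on the central carbon would offer only modest help. It thought that the gas phase would give no relief for the charge separation. The forecaster reasoned from these points to a figure for the barrier. It argued that the near-symmetry of the ends should make the two carbon-oxygen distances almost equal, with the forming bond to C9 slightly longer than the breaking bond to C4.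

Each of these claims needs a number, and each number needs a convention: the level is ωB97M-V/def2-TZVP//B3LYP-D3(BJ)/def2-SVP in the gas phase and the energies are given in electronic energy, unless something else is named; a barrier is counted from the minimum at the reactant end of the path. What separates the two ends of the path? The calculation finds a reaction energy of -0.7 kcal/mol in electronic energy between the minima at the two ends of the path at ωB97M-V/def2-TZVP//B3LYP-D3(BJ)/def2-SVP in the gas phase. And how high is the pass between them? The computed answer is a 72.6 kcal/mol barrier in electronic energy above the minimum at the reactant end of the path at ωB97M-V/def2-TZVP//B3LYP-D3(BJ)/def2-SVP in the gas phase. The blind forecast of 50.0 kcal/mol for the barrier in electronic energy above the minimum at the reactant end of the path at ωB97M-V/def2-TZVP//B3LYP-D3(BJ)/def2-SVP in the gas phase lies 22.6 kcal/mol under the calculated value. Is there an intermediate to reckon with on the way? The path has a single stage.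

Now the geometry, one bond at a time. For the breaking bond, the optimised structures have C4-O2 measuring 1.41 Å at the reactant end of the path and C4-O2 measuring 2.24 Å at the transition state. The forecast of 2.05 Å for C4-O2 is 0.19 Å shorter than the calculated value. For the forming bond, they have C9-O2 measuring 1.43 Å at the product end of the path and C9-O2 measuring 2.23 Å at the transition state. The forecast of 2.10 Å for C9-O2 is 0.13 Å shorter than the calculated value and counts as a hit. Set side by side, C9-O2 at the transition state, 2.23 Å, and C4-O2, 2.24 Å, are about the same.

Distances describe the saddle point, but what of its electrons? A second measure is needed: charges are IAO charges and bond orders are Wiberg bond orders in the IAO basis, at B3LYP-D3(BJ)/def2-SVP. What does the oxygen carry? The calculation assigns O2 with a charge of -0.53 e at the reactant end of the path and O2 with a charge of -0.74 e at the transition state. At the receiving carbon there stand C9 with a charge of -0.23 e at the reactant end of the path and C9 with a charge of 0.01 e at the transition state. At the carbon being left there stand C4 with a charge of 0.11 e at the reactant end of the path and C4 with a charge of 0.01 e at the transition state.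

What remains of the bonds themselves? The saddle point has a C9-O2 bond order of 0.37 and a C4-O2 bond order of 0.36. In the carbon frame it has a C6-C9 bond order of 1.38 and a C4-C6 bond order of 1.40. Where does that leave each changing bond on its way? C9-O2 stands at 39% of its change in bond order, while C4-O2 stands at 63% of its change in bond order. C4-O2 is further along than C9-O2 at the transition state. On average the two forming and breaking bonds stand at 51% of their change in bond order at the transition state. The blind forecast that the transition state would be central holds: the saddle point is central.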